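Let us put the bromo member on the board, `[CH2:4]=[CH:2][C:8](=[CH2:1])Br` with `[CH2:6]=[CH:5]C(=O)C(F)(F)F`. The bromine sits on C8, an inner carbon of the diene, bonded directly to C1 and C2. The trifluoromethyl ketone group sits on C5 of the alkene, and C6 beside it is a bare methylene end. With labels on the reacting atoms, we write `Br[C:8]([CH:2]=[CH2:4])=[CH2:1].O=C(C(F)(F)F)[CH:5]=[CH2:6]>>O=C(C(F)(F)F)[C@H:5]1[CH2:4][CH:2]=[C:8](Br)[CH2:1][CH2:6]1`. Two bonds form, C4-C5 and C1-C6, and the reacting atoms make a ring of six atoms at the transition state. C2-C8 rises to a double bond. C4-C2, C8-C1 and C5-C6 each drop to a single bond. We can read the product off the same labels: `O=C([C@H:5]1[CH2:4][CH:2]=[C:8](Br)[CH2:1][CH2:6]1)C(F)(F)F` carries the bromine on the ring double bond at C8 and the ketone group on C5, across the ring from C8.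

All four members share this frame. What differs is the group on C8 alone: a chlorine in `[CH2:4]=[CH:2][C:8](=[CH2:1])Cl`, a methyl group in `[CH2:4]=[CH:2][C:8](=[CH2:1])C`, a fluorine in `[CH2:4]=[CH:2][C:8](=[CH2:1])F`. C8 stands one bond from C1 and two bonds from C4. As drawn, the members fall into two sets: the bromo, chloro and fluoro members put a halogen on C8, and the methyl member puts a carbon there.

What should the group on C8 do to the barrier? The forecaster reasoned that the trifluoromethyl ketone group would drain the alkene of electron density. The forecaster thought that the barrier would then depend on how high the filled frontier orbital of the diene lay. It reasoned that a methyl group would donate with no countervailing pull and should give the lowest barrier. The forecaster argued that each halogen would pair lone-pair donation with inductive withdrawal. Fluorine should withdraw hardest and should raise the diene orbital the least. Chlorine should sit in between, and bromine should do the most net raising. The forecaster expected that the barriers would rise from the methyl member through the bromo and chloro members to the fluoro member.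

Now we want energies. Unless something else is named, an energy here is an electronic energy at ωB97M-V/def2-TZVP on geometries from B3LYP-D3(BJ)/def2-SVP in the gas phase, and a barrier is counted from the separated molecules. Each member's transition state is the exo one; the endo paths are not compared here. Turning to the four barriers, the blind forecast that the barriers would rise in the order the methyl member, the bromo member, the chloro member and the fluoro member stays open: the calculation does not settle it: in rising order of the barrier in electronic energy above the separated molecules at ωB97M-V/def2-TZVP//B3LYP-D3(BJ)/def2-SVP in the gas phase: the bromo member, 13.7 kcal/mol, and the chloro member, 13.7 kcal/mol, and the methyl member, 14.2 kcal/mol, and the fluoro member, 14.6 kcal/mol, about the same. The calculation gives a range of 0.9 kcal/mol between the lowest and the highest value of the barrier in electronic energy above the separated molecules at ωB97M-V/def2-TZVP//B3LYP-D3(BJ)/def2-SVP in the gas phase in the series. Next to that stands a range of 1.2 kcal/mol between the lowest and the highest value of the barrier in electronic energy above the separated molecules at B3LYP-D3(BJ)/def2-SVP in the gas phase in the series.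

What about the energy of the whole reaction, from the separate molecules to the ring? On the board we write a reaction energy for the bromo member of -48.1 kcal/mol in electronic energy between the separate, relaxed molecules of the two sides at ωB97M-V/def2-TZVP//B3LYP-D3(BJ)/def2-SVP in the gas phase. Beside it goes a reaction energy for the chloro member of -48.0 kcal/mol in electronic energy between the separate, relaxed molecules of the two sides at ωB97M-V/def2-TZVP//B3LYP-D3(BJ)/def2-SVP in the gas phase. We add a reaction energy for the methyl member of -47.3 kcal/mol in electronic energy between the separate, relaxed molecules of the two sides at ωB97M-V/def2-TZVP//B3LYP-D3(BJ)/def2-SVP in the gas phase. The fourth entry is a reaction energy for the fluoro member of -47.0 kcal/mol in electronic energy between the separate, relaxed molecules of the two sides at ωB97M-V/def2-TZVP//B3LYP-D3(BJ)/def2-SVP in the gas phase.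

Now we go to the saddle point itself. The charges are IAO charges and the bond orders are of Wiberg's kind, in the IAO basis, at B3LYP-D3(BJ)/def2-SVP. How far have the two new bonds come there? The transition state is early in all four members. C1-C6 at the transition state of the bromo member, 2.03 Å, is shorter than C4-C5, 2.69 Å, and C1-C6 at the transition state of the chloro member, 2.03 Å, is shorter than C4-C5, 2.71 Å. Alongside these we set the other two: C1-C6 at the transition state of the methyl member, 2.03 Å, is shorter than C4-C5, 2.65 Å, and C1-C6 at the transition state of the fluoro member, 2.02 Å, is shorter than C4-C5, 2.68 Å.

One more quantity goes on the board: the charge on C1, the atom bonded to C8. In rising order of the charge on C1 at the transition state: the fluoro member, -0.29 e; the bromo member, -0.25 e, and the chloro member, -0.25 e, and the methyl member, -0.25 e, about the same.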